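On the reacting atoms of `N/[N:6]=[C:5](\N)[O:3][C:4](=O)O>>N[N:6]([C:4](=O)O)[C:5](N)=[O:3]` sit an amino group at N6, a second amino group at C5, and a doubly bonded oxygen and a hydroxyl group at C4. What changes in this step is this: a carbon-nitrogen bond forms, a carbon-oxygen bond breaks, a carbon-oxygen single bond becomes a double bond and a carbon-nitrogen double bond becomes a single bond; the class of this step holds steps that start from one molecule, taken from two public data sets and computed anew, that share one pattern of such changes with it. For the class it counts which bonds change and which of them share an atom, nothing else in the molecule; no member has more than 9 non-hydrogen atoms. The reactant has no ring as drawn. Its C5 is bonded to three heteroatoms: N6 through a double bond, O3 through a single bond, and the nitrogen of its amino group through a single bond. O3 bridges C5 and C4, which places C4 three bonds from N6 along the path through O3 and C5. C4, with its doubly bonded oxygen and its hydroxyl group, passes from O3 to N6: the C4-O3 bond breaks and the new C4-N6 bond forms. C5-O3 rises to a double bond, and C5-N6 drops to a single bond. At the saddle point the reacting atoms C4, O3, C5 and N6 form a ring of four atoms. In the product, N6 bears single bonds to its amino group, to C4 and to C5, and C5 is a carbonyl carbon with O3 as its doubly bonded oxygen. Counted from the minimum at the reactant end of the path: electronic energies, gas phase, geometries from B3LYP-D3(BJ)/def2-SVP throughout. The barrier of this step: 22.3 kcal/mol at M06-2X/def2-TZVP; 20.1 kcal/mol at ωB97M-V/def2-TZVP; the move, -2.2 kcal/mol. Its class, 50 steps computed alike, has a median of -2.9 kcal/mol for that change, with eight of ten from -4.6 kcal/mol to -2.2 kcal/mol: this step lies at the upper edge of that span. Take the barrier at M06-2X/def2-TZVP of a next step computed alike and add the median of its class; the barrier at ωB97M-V/def2-TZVP should lie within 1.7 kcal/mol of that: of the steps counted, eight of ten or more bear that out. Taken as it is, this step's barrier at M06-2X/def2-TZVP misses the one at ωB97M-V/def2-TZVP by 2.2 kcal/mol; once the median is added the distance is 0.7 kcal/mol (the sum: 19.4 kcal/mol): within the allowance. This step belongs to the 50 steps counted.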